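Question: follow the rearrangement `C[O:9][CH2:4][CH:6](N)[N:7](C)N>>C[O:9][CH:6](N)[CH2:4][N:7](C)N` along its computed path and say where the transition state lies, in what order the bonds change, and how high the barrier is.

Answer. Begin at the reactant end, with `C[O:9][CH2:4][CH:6](N)[N:7](C)N` as drawn. The methylene carbon C4 carries the methoxy oxygen O9. Its neighbour C6 carries a hydrogen, an amino group and the nitrogen N7, which itself bears a methyl group and a second amino group. C4 and C6 are joined to each other, and that link stays in place throughout. In the product `C[O:9][CH:6](N)[CH2:4][N:7](C)N` the two substituents have changed places: O9 now stands on C6 and N7 on C4. Four bonds are therefore involved. C4-O9 breaks and C6-N7 breaks; C4-N7 forms and C6-O9 forms. The four reacting atoms C4, C6, N7 and O9 make up a ring of four atoms at the transition state, with the oxygen and the nitrogen each passing from one carbon to the other.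

The drawing leaves three things open. Do the two migrations run side by side, or does one of the new bonds trail? Where on the path is the top of the energy profile? And how high is it?

Two conventions are needed for the answers. On the bonding side, by bond order is meant the Wiberg bond order in the IAO basis, by charge the IAO charge. On the energy side, energies are given in electronic energy at B3LYP-D3(BJ)/def2-SVP in the gas phase, unless something else is named, and a barrier is counted from the minimum at the reactant end of the path.

Take the location of the top to begin with: the transition state comes at 39% of the stretch of the path in which the bonds change. As a measure of its place between the two ends, judged by how far the bond changes have come, the transition state is central.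

Next, look at the four-membered arrangement a little way beyond the top, and ask what holds N7 and O9 to the two carbons there. In the calculation, at 49% of the stretch of the path in which the bonds change the electronic energy at B3LYP-D3(BJ)/def2-SVP in the gas phase is 72.0 kcal/mol above the minimum at the reactant end of the path, with C4-N7 at 1.67 Å (bond order 0.72), C6-O9 at 2.30 Å (0.21), C4-O9 at 2.08 Å (0.17), C6-N7 at 2.04 Å (0.23). The four entries can be compared pair by pair, each old bond with the new bond at the same migrating atom.

The question of sequence concerns the oxygen and its new partner C6 above all. For the two new bonds, along the path C6-O9 lags behind C4-N7. For the oxygen's own two bonds, along the path C4-O9 changes before C6-O9. Regarding the overall shape of the process, along the path the bonds change in one stage.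

Now the height. The path's own profile has a barrier in electronic energy above the minimum at the reactant end of the path at B3LYP-D3(BJ)/def2-SVP in the gas phase that comes to 76.8 kcal/mol. A single-point energy on the same geometries yields a barrier in electronic energy above the minimum at the reactant end of the path at ωB97M-V/def2-TZVP//B3LYP-D3(BJ)/def2-SVP in the gas phase that comes to 81.3 kcal/mol.

What remains is the far end of the bond-changing stretch. The thing to inspect there is the contact between C6 and O9, beside the two old bonds and the new link of N7 to C4: at 100% of the stretch of the path in which the bonds change the electronic energy at B3LYP-D3(BJ)/def2-SVP in the gas phase is 15.7 kcal/mol above the minimum at the reactant end of the path, with C4-N7 at 1.43 Å (bond order 0.99), C6-O9 at 1.66 Å (0.74), C4-O9 at 2.33 Å (0.02), C6-N7 at 2.44 Å (0.03).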